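The reaction as drawn is `Cl[C:1]([CH:10]=[C:6]=[O:5])=[O:8].CCOC[CH:4]=[O:7]>>CCOC[C@@H:4]1[O:8][C:1](Cl)=[CH:10][C:6](=[O:5])[O:7]1`. On the left, C1 carries a chlorine and a double bond to O8, and C10, which bears one hydrogen, links it to the ketene carbon C6 with its double bond to O5. The partner `CCOC[CH:4]=[O:7]` is ethoxyacetaldehyde: its aldehyde carbon C4 carries one hydrogen, an ethoxymethyl group and a double bond to O7. As drawn, from left to right, this step is a [4+2] cycloaddition of an alpha-oxoketene with a carbonyl compound to a 1,3-dioxin-4-one.

The ketene `[O:5]=[C:6]=[CH:10][C:1](=[O:8])Cl` is an acid chloride at one end of its chain, and it brings O8, C1, C10 and C6 to the new ring, while the aldehyde brings C4 and O7. The product `CCOC[C@H:4]1[O:7][C:6](=[O:5])[CH:10]=[C:1](Cl)[O:8]1` holds a six-membered ring with two oxygens in it. O8-C4 forms, and C6-O7 forms. C1-C10 rises to a double bond, and the chlorine on C1 now sits on that ring double bond. O8-C1 drops to a single bond, C10-C6 drops to a single bond, and C4-O7 drops to a single bond. C6 is the carbonyl carbon of the ring, with O5 as its carbonyl oxygen. C4 is bonded to both ring oxygens and is a stereocentre in the drawing. No pair of atoms loses its bond outright, and no atom leaves: two molecules become one.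

The energies are electronic, in the gas phase; reaction energies are differences between the separate, relaxed molecules of the two sides; both levels are run on one set of geometries, from B3LYP-D3(BJ)/def2-SVP. This step's reaction energy reads -22.0 kcal/mol at B3LYP-D3(BJ)/def2-SVP and -14.5 kcal/mol at B3LYP-D3(BJ)/def2-TZVP: the reaction energy shifts by +7.5 kcal/mol. For this class (473 counted steps), the median shift is +7.6 kcal/mol and eight of ten fall between +6.4 kcal/mol and +9.2 kcal/mol; among those counted, this step lies inside that span. As to a further step of the class, add 7.6 kcal/mol to the value at B3LYP-D3(BJ)/def2-SVP, and the result estimates that step's reaction energy at B3LYP-D3(BJ)/def2-TZVP, usually to within 1.6 kcal/mol (how far that span reaches from its median); the margin tells how well the one level can stand in for the other in this class, not how accurate either is. Applied to this step, the rule turns -22.0 kcal/mol into -14.4 kcal/mol (plus 7.6 kcal/mol); at B3LYP-D3(BJ)/def2-TZVP the calculation gives -14.5 kcal/mol; the difference, 0.1 kcal/mol, is inside the margin.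

How often such an estimate holds was counted on some computed cases of the class; for further cases it may hold less often.

On the same geometries the more reliable ωB97M-V/def2-TZVP gives this step a reaction energy of -21.3 kcal/mol.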